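Notes to self: read the drawing properly before touching any energy. The step as drawn: `C[C:3](=[O:7])[C:1](C(F)(F)F)=[C:4]=[O:2].CO[C:10]#[CH:8]>>CO[c:10]1[o:7][c:3](C)[c:1](C(F)(F)F)[c:4](=[O:2])[cH:8]1`. C1 carries the trifluoromethyl group and is bonded to both C3 and C4. C3 carries the methyl group and is double-bonded to O7. C4 is the ketene carbon, double-bonded to C1 and to O2. On the alkyne, C10 carries the methoxy group and C8 carries a hydrogen. As drawn, from left to right, this step is a [4+2] cycloaddition of an alpha-oxoketene with an alkyne to a 4H-pyran-4-one. The drawn product has a six-membered ring. Two bonds form: O7-C10 and C4-C8. In the product, the methoxy group is still on C10, the methyl group is still on C3, and O2 is still on C4.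

Now the reasoning from structures alone. The forecaster reasoned that C4 would be the electrophilic center, made hungrier by the trifluoromethyl group on C1. It reasoned that the methoxy group on C10 would push electron density onto C8, which should make C8 the nucleophilic end. The forecaster expected C8 to attack C4 at first contact, with C4-C8 changing ahead of O7-C10. O7 was expected to capture C10 in a later stretch behind the saddle point, which should give a path in two stages. The forecaster reasoned that the large exothermicity would place the transition state early. The forecaster concluded that the good match between C8 and the activated C4 should keep the barrier down.

Now along the path. For everything from here on, the level is B3LYP-D3(BJ)/def2-SVP in the gas phase and the energies are given in electronic energy, unless something else is named; a barrier is counted from the complex of the two partners. Bond orders are Wiberg bond orders in the IAO basis. Keep an eye on O7 and C8 here: 1% into the stretch of the path in which the bonds change, the electronic energy at B3LYP-D3(BJ)/def2-SVP in the gas phase stands at 8.5 kcal/mol above the complex of the two partners; O7-C10 is 2.70 Å long (bond order 0.01), C4-C8 is 2.48 Å long (0.10).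

Where does the transition state lie? The transition state comes at 18% of the stretch of the path in which the bonds change. The blind forecast that the transition state would be early holds: the two forming bonds have made 15% of their change in bond order at the transition state, on average: by that measure (under 40% early, over 60% late) it is early; where it lies on the way, in per cent of the stretch, is another measure.

How high is the climb to that saddle point? The calculation gives a barrier of 14.8 kcal/mol in electronic energy above the complex of the two partners at ωB97M-V/def2-TZVP//B3LYP-D3(BJ)/def2-SVP in the gas phase. Next comes a barrier of 10.5 kcal/mol in electronic energy above the complex of the two partners at B3LYP-D3(BJ)/def2-SVP in the gas phase. The blind forecast of 9.0 kcal/mol for the barrier in electronic energy above the complex of the two partners at B3LYP-D3(BJ)/def2-SVP in the gas phase lies 1.5 kcal/mol under the calculated value and counts as a hit.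

Do C4-C8 and O7-C10 change together or one after the other? The blind forecast that C4-C8 would change before O7-C10 along the path holds: along the path O7-C10 lags behind C4-C8. Bond by bond, C4-C8 reaches half of its change at 32% of the stretch of the path in which the bonds change, and O7-C10 reaches half of its change at 71% of that stretch. As for the shape of the path, the blind forecast that the path would run in two stages does not hold: along the path the bonds change in one stage.

Back on the path, look again at C4-C8 and O7-C10: 25% into the stretch of the path in which the bonds change, the electronic energy at B3LYP-D3(BJ)/def2-SVP in the gas phase stands at 10.1 kcal/mol above the complex of the two partners; O7-C10 is 2.59 Å long (bond order 0.04), C4-C8 is 1.99 Å long (0.41).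

At 25% of that stretch the path is not yet at its end: the energy there lies 75.9 kcal/mol above the minimum at the product end of the path. For the whole step, the calculation finds a -65.8 kcal/mol reaction energy in electronic energy between the minima at the two ends of the path at B3LYP-D3(BJ)/def2-SVP in the gas phase.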